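A: Look at what sits where in `F[B:8](F)[CH2:2]/[CH:6]=[CH:9]/C1CC1>>F[B:8](F)[C@H:9](C1CC1)[CH:6]=[CH2:2]`. B8 carries two fluorines and is bonded to the methylene carbon C2. C2 is joined to C6, C6 is double-bonded to C9, and C9 bears the cyclopropyl group.

B: And what has to change?

A: B8-C9 forms and B8-C2 breaks. C2-C6 rises to a double bond, and C6-C9 drops to a single bond.

A: As drawn, from left to right, this step is a 1,3-borotropic shift of an allylboron compound.

B: What would one expect from the structures alone?

A: The forecaster reasoned that the empty orbital on boron could reach the allyl pi system. Boron should bridge C2 and C9 at the transition state. The forecaster argued that lone pairs on the fluorines would blunt the boron and raise the barrier, but that the shift would stay accessible.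

B: And how would the bonds be expected to behave along the way?

A: The forecaster expected the bridging to keep bond breaking and bond forming closely coupled, with the two changes simultaneous. The boron would slide across in a single concerted stage with no intermediate. The forecaster judged that the terminal alkene would make the product slightly less stable, and that this would nudge the transition state a little toward the product side. The forecaster concluded that the transition state would be central all the same.

B: Then to the calculation.

A: The setting, unless another is named: electronic energy, B3LYP-D3(BJ)/def2-SVP, the gas phase, with a barrier measured from the minimum at the reactant end of the path. Bond orders are Wiberg bond orders in the IAO basis and charges are IAO charges.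

B: Which lengths do B8-C9 and B8-C2 show near the start of the stretch?

A: Once 2% of the stretch of the path in which the bonds change lies behind, the electronic energy at B3LYP-D3(BJ)/def2-SVP in the gas phase has come to 11.5 kcal/mol above the minimum at the reactant end of the path; B8-C9 measures 2.52 Å (bond order 0.10), B8-C2 measures 1.57 Å (0.93).

B: Where does the transition state lie?

A: The transition state is reached at 59% of the stretch of the path in which the bonds change. The blind forecast that the transition state would be central holds: at the transition state the two forming and breaking bonds stand, on average, at 53% of their change in bond order; under 40% counts as early and over 60% as late, so it is central; the per cent of the stretch measures something else, the place on the way.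

B: How high is it?

A: For the climb, the calculation gives a 32.4 kcal/mol barrier at ωB97M-V/def2-TZVP//B3LYP-D3(BJ)/def2-SVP in the gas phase, in electronic energy, above the minimum at the reactant end of the path. Beside it stands a 33.1 kcal/mol barrier at B3LYP-D3(BJ)/def2-SVP in the gas phase, in electronic energy, above the minimum at the reactant end of the path. The blind forecast of 22.0 kcal/mol for the barrier in electronic energy above the minimum at the reactant end of the path at B3LYP-D3(BJ)/def2-SVP in the gas phase turned out 11.1 kcal/mol too low.

B: Do B8-C9 and B8-C2 change together or one after the other?

A: B8-C9 is half changed at 54% of the stretch of the path in which the bonds change, and B8-C2 is half changed at 60% of that stretch. The blind forecast that the two bonds would change together along the path has the numbers leaning against it: they put B8-C9 slightly ahead, though not by enough on every measure for a firm call.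

B: And the profile as a whole?

A: The forecast that the path would run in one stage holds: the path has a single stage.

B: What do B8-C9 and B8-C2 show close to the far side of the stretch?

A: Once 97% of the stretch of the path in which the bonds change lies behind, the electronic energy at B3LYP-D3(BJ)/def2-SVP in the gas phase has come to 15.7 kcal/mol above the minimum at the reactant end of the path; B8-C9 measures 1.57 Å (bond order 0.91), B8-C2 measures 2.46 Å (0.11). From the point at 97% of that stretch the energy has 11.3 kcal/mol yet to fall to the minimum at the product end of the path. The step comes with a reaction energy of 4.4 kcal/mol at B3LYP-D3(BJ)/def2-SVP in the gas phase, in electronic energy, between the minima at the two ends of the path.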